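`N[C@@H:1](O)[O:6][CH:2]=O`

A: The forecaster thought first of a hydride shift: it pictured H1 leaving C1 for the formyl carbon C2 across a ring of four reacting atoms.

B: Read me the structures, so I can follow.

A: The reactant is `N[C@@H:1](O)[O:6][CH:2]=O`. C1 carries an amino group, a hydroxyl group, H1 and O6, and O6 links C1 to the formyl carbon C2. The C2-H1 bond forms, C1-H1 breaks and C2-O6 breaks. C1 keeps O6 and C1-O6 rises to a double bond. The products are `NC(=O)O` and `C=O`.

B: How did the forecaster get from there to a barrier?

A: The forecaster reasoned that a hydrogen bridging two carbons at an acute angle would be costly. It reasoned that the lone pairs of the amino and hydroxyl groups on C1 should push H1 out as a hydride. The forecaster argued that C2 should accept a hydride readily, and that O6 would leave as part of a neutral carbonyl group. Those features were expected to cheapen the climb, while the four-atom ring was expected to keep it from becoming easy.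

B: And the geometry?

A: The forecaster pictured H1 about midway between the two carbons, with C1-H1 expected to be stretched accordingly. It expected C2-O6 to be largely broken by then, since it thought that carbonyl formation at C1 and hydride arrival at C2 would proceed jointly. The forecaster assumed a reaction close to thermoneutral, so it expected a central transition state.

B: Then the calculation. Where does H1 sit at the saddle point?

A: C1-H1 starts from a C1-H1 distance of 1.11 Å at the reactant end of the path, and the optimised saddle point has a C1-H1 distance of 1.48 Å at the transition state. On that bond, the forecast of 1.35 Å for C1-H1 came out 0.13 Å too short, which counts as a hit. Toward the other carbon the structure shows a C2-H1 distance of 1.40 Å.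

B: What about the bond to O6?

A: The reactant minimum has a C2-O6 distance of 1.33 Å at the reactant end of the path, and the saddle point shows a C2-O6 distance of 1.58 Å at the transition state. The forecast of 1.90 Å for C2-O6 came out 0.32 Å too long.

B: How high is the climb? Give me the convention beforehand.

A: Throughout, energies are given in electronic energy at B3LYP-D3(BJ)/def2-SVP in the gas phase, unless something else is named, and a barrier is counted from the minimum at the reactant end of the path. The computed path passes over a 51.6 kcal/mol barrier in electronic energy above the minimum at the reactant end of the path at B3LYP-D3(BJ)/def2-SVP in the gas phase. For the height, the blind forecast of 40.0 kcal/mol for the barrier in electronic energy above the minimum at the reactant end of the path at B3LYP-D3(BJ)/def2-SVP in the gas phase came out 11.6 kcal/mol too low. Across the whole step the calculation gives a reaction energy of -9.8 kcal/mol in electronic energy between the minima at the two ends of the path at B3LYP-D3(BJ)/def2-SVP in the gas phase.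

B: How far have the bonds come at the top?

A: A definition is needed: by bond order is meant the Wiberg bond order in the IAO basis, by charge the IAO charge. Bond by bond, C1-H1 stands at 60% of its change in bond order at the transition state, C2-H1 stands at 49% of its change in bond order, and C2-O6 stands at 44% of its change in bond order. Over all of them, the three forming and breaking bonds have made 51% of their change in bond order on average.

B: Where does that place the transition state?

A: As to its position, the blind forecast that the transition state would be central holds: the transition state is central.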